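In this case the forecaster had the structures, the bonds that change, the level, the medium and the question to answer, and it had no number of the calculation. Everything it said about energies and distances therefore had to be reasoned from the drawing. The reaction as drawn is `COC(=O)C[N+:9](=[CH2:7])[O-:6].c1coc([C:4]#[CH:5])n1>>COC(=O)C[N:9]1[CH2:7][CH:5]=[C:4](c2ncco2)[O:6]1`.

The step drawn here, read from left to right, is a 1,3-dipolar cycloaddition of a nitrone to an alkyne.

Partner A is `[CH2:7]=[N+:9]([O-:6])CC(=O)OC`, which bears O6, C7 and N9, and partner B is `[CH:5]#[C:4]c1ncco1`, which bears C4 and C5. In partner A, C7 is a methylene end doubly bonded to the positively charged N9, and N9 also carries the negatively charged O6 and a methylene group attached to the methyl ester. In partner B, a triple bond joins C4, which bears the oxazole ring, to C5, which bears a hydrogen. The drawn product contains a ring of five atoms: O6, N9, C7, C5 and C4. Two bonds form, C7-C5 and O6-C4, and C7-N9 drops to a single bond. The link between C4 and C5 is drawn as a double bond in the product.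

The forecaster reasoned that bending the linear triple bond would cost energy. It reasoned that an alkyne should therefore be a somewhat poorer reaction partner than an alkene. It expected a barrier somewhat above that of nitrone additions to alkenes. The forecaster mistook the nitrone carbon C7 for the nucleophilic end, which in a nitrone is the oxygen, and argued that C7 meeting the terminal carbon C5 would carry C7-C5 ahead of O6-C4. It expected O6-C4 to lag, with a longer distance than C7-C5 at the transition state. The forecaster judged that both distances would stay far from their product values. It reasoned that a strongly exothermic reaction should favour a reactant-like saddle point, and it concluded that the transition state would be early.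

The calculation locates a saddle point with a single imaginary frequency of 386i cm-1. The path runs in one stage.

The geometry of the saddle point comes next. The optimised structure has C7-C5 at 2.12 Å at the transition state, and the forecast of 2.20 Å for C7-C5 was 0.08 Å too long, which counts as a hit. For the other new bond the structure shows O6-C4 at 2.30 Å. The forecast of 2.32 Å for O6-C4 was 0.02 Å too long, which counts as a hit. For comparison, the finished ring has C7-C5 at 1.51 Å at the product end of the path and O6-C4 at 1.37 Å. The motion that carries the system across the saddle point can be divided between the same two bonds: of the stretching of the two forming bonds in the imaginary mode, C7-C5 makes up 77%.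

Distances describe only the geometry, so the electronic side of bond making needs its own measure. Here by bond order is meant the Wiberg bond order in the IAO basis, by charge the IAO charge, at B3LYP-D3(BJ)/def2-SVP. The two new bonds stand with a C7-C5 bond order of 0.37 at the transition state and an O6-C4 bond order of 0.22. The bonds already present in the partners show a C7-N9 bond order of 1.37, a C5-C4 bond order of 2.46 and an N9-O6 bond order of 1.27. Expressed as progress, C7-C5 has covered 36% of the way to its product bond order, and O6-C4 has covered 21% of the way to its product bond order. C7-C5 is further along than O6-C4 at the transition state. On average the two forming bonds stand at 29% of their change in bond order at the transition state. On the position of the saddle point along the path, the blind forecast that the transition state would be early holds: the transition state is early.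

Energy is the remaining question, and its convention has to be stated: energies are given in electronic energy at M06-2X/def2-TZVP//B3LYP-D3(BJ)/def2-SVP in the gas phase and a barrier is counted from the complex of the two partners, unless something else is named. The two partners can be described by their frontier orbitals. Partner A has the HOMO of partner A at -6.3 eV at B3LYP-D3(BJ)/def2-SVP and the LUMO of partner A at -0.9 eV at B3LYP-D3(BJ)/def2-SVP, and partner B has the HOMO of partner B at -6.8 eV at B3LYP-D3(BJ)/def2-SVP and the LUMO of partner B at -1.3 eV at B3LYP-D3(BJ)/def2-SVP. The gap from the HOMO of partner A to the LUMO of partner B at B3LYP-D3(BJ)/def2-SVP, 5.0 eV, is smaller than the gap from the HOMO of partner B to the LUMO of partner A at B3LYP-D3(BJ)/def2-SVP, 5.9 eV. At the saddle point itself, partner A has given up 0.06 e of charge at the transition state, and partner B has taken up 0.06 e of charge at the transition state.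

The cost of reshaping each molecule can be read separately. Partner A requires 12.8 kcal/mol of electronic energy to distort partner A into its transition-state shape at B3LYP-D3(BJ)/def2-SVP in the gas phase. Partner B requires 8.3 kcal/mol of electronic energy to distort partner B into its transition-state shape at B3LYP-D3(BJ)/def2-SVP in the gas phase. Opposite these distortion costs stands an electronic interaction energy of -19.4 kcal/mol between the two distorted partners at the transition state at B3LYP-D3(BJ)/def2-SVP in the gas phase.

For the step as a whole the calculation arrives at a reaction energy that comes to -48.9 kcal/mol between the minima at the two ends of the path, in electronic energy at M06-2X/def2-TZVP//B3LYP-D3(BJ)/def2-SVP in the gas phase. That leaves the climb to the saddle point, which comes out as a 15.8 kcal/mol barrier above the complex of the two partners, in electronic energy at M06-2X/def2-TZVP//B3LYP-D3(BJ)/def2-SVP in the gas phase. The blind forecast of 19.0 kcal/mol for the barrier in electronic energy above the complex of the two partners at M06-2X/def2-TZVP//B3LYP-D3(BJ)/def2-SVP in the gas phase was 3.2 kcal/mol too high.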